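Take the step as it stands on the board, `O=[C:8]1[CH2:2][C@@H:5](c2cccc(C(F)(F)F)c2)[O:3]1>>O=[C:8]=[O:3].FC(F)(F)c1cccc([CH:5]=[CH2:2])c1`, and start with what sits on each reacting atom. What does C5 carry? It carries one hydrogen and an aryl group, a phenyl ring with a trifluoromethyl group meta to the ring carbon joined to C5. With that hydrogen, the aryl group, O3 and C2 around it, C5 has four different neighbours and is drawn as a stereocentre. And its neighbour C2? That is a methylene carbon, with two hydrogens and no other group. C8 bears the carbonyl oxygen, the one oxygen in the reactant without a label, and no hydrogen. O3 carries nothing beyond its links to C5 and C8. The ring of `O=[C:8]1[CH2:2][C@@H:5](c2cccc(C(F)(F)F)c2)[O:3]1` has four members, and going round it you meet C8, C2, C5 and O3.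

The step drawn here, read from left to right, is a loss of carbon dioxide from a beta-lactone ([2+2] cycloreversion to an alkene).

Which bonds change, then? Read round the ring. C2-C8 breaks, and C5-O3 breaks. You will see that these two bonds share no atom. The other two ring bonds remain, and each changes its order: C2-C5 rises to a double bond, and O3-C8 rises to a double bond. Does any new pair of atoms become bonded? No, every pair joined on the right is already joined on the left.

What comes out of the ring? Two molecules do. C8 and O3 depart with the unlabelled oxygen as `O=[C:8]=[O:3]`, in which C8 has a double bond to each oxygen. The link from C8 to the unlabelled oxygen is drawn double on both sides of the arrow. C2 and C5 remain as the alkene `[CH2:2]=[CH:5]c1cccc(C(F)(F)F)c1`. There C5 bears its hydrogen and the aryl group, and C2 is a methylene end with its two hydrogens. C5 is a stereocentre on the left and no stereocentre on the right. And the trifluoromethyl group? It stands meta to the ring carbon joined to C5 on both sides, and none of the bonds of the aryl group is among those that change.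

At B3LYP-D3(BJ)/def2-SVP in the gas phase: electronic energies, counted from the minimum at the reactant end of the path; a bond's progress is the share made of its change in Wiberg bond order between the path's two ends. 33.5 kcal/mol is the barrier, -16.4 kcal/mol the reaction energy. The saddle point has C2-C8 at 1.73 Å (bond order 0.62) and C5-O3 at 2.23 Å (bond order 0.17). The 142 steps of its class, computed alike, have a median of 59% for how far the two breaking bonds have come at the saddle point, and eight of ten lie between 57% and 60%; here it is 58% on the mean: this step lies at the lower edge of that span, within a point of its end. Up to a reaction energy of -14.7 kcal/mol, their median, these steps make up the more downhill half, with saddle points at a median of 59%; the other half at 59%: within a point of each other: in this class the two halves do not part; this step is of the more downhill half. Taken class by class, 87 classes computed alike: the classes' saddle points lie at a median of 27% in the third with the most downhill median reaction energies (-107.9 kcal/mol to -31.5 kcal/mol), 39% in the middle third, 51% in the third at the uphill end (-9.5 kcal/mol to +39.7 kcal/mol); this step's class, at -14.7 kcal/mol, belongs to the middle third; for related steps textbooks know this direction, the more downhill the earlier the saddle point, as the Hammond postulate. In 0 of every 100 steps of this step's class the bond that stands in C2-C8's place is further along at the saddle point than the one in C5-O3's, in 98 the other way round; in 2 the two are level or no call can be made; in this step C5-O3 is the further along. On a next step of this step's class allow for 2 points to either side of the class's median: eight of ten or more of its steps lie within that.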